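A phenyl group on a carbon next to the sulfur and an oxazole ring on the carbon beside that one stand out in the drawing: `O=[S:1]1(=O)[CH2:5][CH:8]=[C:4](c2ncco2)[C@H:7]1c1ccccc1>>O=[S:1]=O.c1ccc(/[CH:7]=[C:4](\c2ncco2)[CH:8]=[CH2:5])cc1`. As drawn, from left to right, this step is a cheletropic loss of sulfur dioxide from a 3-sulfolene to a diene.

The reactant, `O=[S:1]1(=O)[CH2:5][CH:8]=[C:4](c2ncco2)[C@H:7]1c1ccccc1`, has a five-membered ring made of S1, C5, C8, C4 and C7. S1 carries two oxygens by double bonds and is tied to two carbons, C5 and C7. C5 is a methylene group with two hydrogens and no other substituent. C7 is a stereocentre: it holds one hydrogen and the phenyl group, and its remaining ring bond goes to C4. The one carbon-carbon double bond of the ring joins C8 and C4. C8 bears a single hydrogen. C4 bears no hydrogen; its substituent is the oxazole ring, attached through the ring carbon that stands between the oxygen and the nitrogen. The two substituents therefore sit on neighbouring carbons, C7 and C4, on one side of the ring, while C5 and C8 carry only hydrogens.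

Two bonds break, both at sulfur: C5-S1 and C7-S1. S1 departs with its two oxygens as sulfur dioxide, `O=S=O`. The phenyl and oxazole rings take part in no bond change as drawn, and both remain on the carbon chain, which stays linked in the order C5, C8, C4, C7. C5-C8 rises to a double bond, which leaves C5 as a methylene end in the open-chain diene `[CH2:5]=[CH:8]/[C:4](=[CH:7]/c1ccccc1)c1ncco1`. C4-C7 rises to a double bond that carries the phenyl group at C7 and the oxazole ring at C4, and C7 is a stereocentre no more. C8-C4 drops to a single bond between the two new double bonds.

Counted from the reactant at its lowest located minimum; in this class one molecule passes through the saddle point; all at B3LYP-D3(BJ)/def2-SVP, geometries and harmonic frequencies too, as an ideal gas at 298.15 K and 1 atm. The Gibbs free energy of activation is the electronic barrier plus the changes in zero-point energy and thermal enthalpy, plus the entropy term, which is minus the temperature times the change in entropy. This reaction's barrier: 18.3 kcal/mol in electronic energy, 15.9 kcal/mol in free energy; the correction is -2.4 kcal/mol. By itself the entropy term is -0.8 kcal/mol: on one molecule's way to the saddle point, translation and nearly all rotation stay as they were. In the 488 reactions counted for this class the median correction is -2.6 kcal/mol, four in five from -3.3 kcal/mol to -1.8 kcal/mol; here it lies inside that range. Among these reactions a correction of -2.6 kcal/mol brought the electronic barrier to the one in free energy, within a margin of 0.8 kcal/mol, in at least four cases in five. 18.3 kcal/mol less 2.6 kcal/mol leaves 15.7 kcal/mol; computed: 15.9 kcal/mol; the gap, 0.2 kcal/mol, lies inside the margin. This step's electronic barrier is better taken from ωB97M-V/def2-TZVP, which on the same geometries gives 32.2 kcal/mol.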